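`C/[N+:9]([CH2-:8])=[CH:5]/C#N.CC(C)(C)[CH:6]=[CH2:7]>>CC(C)(C)[C@H:6]1[CH2:8][N:9](C)[C@@H:5](C#N)[CH2:7]1`

`C/[N+:9]([CH2-:8])=[CH:5]/C#N.C[CH:6]=[CH2:7]>>C[N:9]1[CH2:8][C@H:6](C)[CH2:7][C@@H:5]1C#N`

Each of the two reactions drawn here, read from left to right, is a 1,3-dipolar cycloaddition of an azomethine ylide to an alkene.

Same in the tert-butyl member and the methyl member: the azomethine ylide. Its N9 bears a methyl group and carries the formal positive charge. N9 is double-bonded to C5, which holds a hydrogen and the cyano group, and single-bonded to C8, a methylene end with the formal negative charge. The other partner in each member is a terminal alkene, with C7 as its unsubstituted methylene end and C6 as the carbon that bears the substituent.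

Two bonds form, the same two in both members: C5-C7 and C8-C6. C7-C6 drops to a single bond, and N9 ends up as a neutral amine nitrogen, its double bond to C5 gone. No pair of atoms comes apart.

The one change is the group on C6: tert-butyl in the tert-butyl member, methyl in the methyl member. That group sits directly on a reacting atom: C6 gains the bond to C8.

Each product is a saturated five-membered nitrogen ring, a pyrrolidine, with a methyl group on the nitrogen. In it the cyano group stands on C5 and the varied group on C6, with C7 as the ring methylene between them. Both products are drawn with defined stereocentres at C5 and C6.

No structure is optimised anew for either level: the geometries are those of B3LYP-D3(BJ)/def2-SVP; both members' barriers are counted from the separated molecules; electronic energy and the gas phase apply to every barrier here; two barriers that lie 1.0 kcal/mol or less apart count as too close to call.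

At M06-2X/def2-TZVP the barrier is 4.7 kcal/mol for the tert-butyl member and 3.5 kcal/mol for the methyl member, a gap of 1.2 kcal/mol with the methyl member as the lower.

The barriers at ωB97M-V/def2-TZVP are 4.4 kcal/mol for the tert-butyl member and 3.5 kcal/mol for the methyl member; with 0.9 kcal/mol between the two, the barriers are too close to call.

The tert-butyl member's barrier moves by -0.3 kcal/mol from M06-2X/def2-TZVP to ωB97M-V/def2-TZVP, the methyl member's by 0.0 kcal/mol: the gap (the methyl member's barrier less the tert-butyl member's) goes from -1.2 kcal/mol to -0.9 kcal/mol and so moves by 0.3 kcal/mol.

For the 93 pairs counted in this class, which 110 reactions make up, the same change of level moves a barrier by 0.2 kcal/mol in the median and a pair's gap by 0.2 kcal/mol, sizes without sign; eight of ten gaps move by 0.4 kcal/mol or less; the order that is called at M06-2X/def2-TZVP, in 60 pairs, stands at ωB97M-V/def2-TZVP in 56, is turned round in none and is too close to call in 4; this pair is one of those counted.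

Should a further pair of this class come up, the gap at M06-2X/def2-TZVP stands for the gap at ωB97M-V/def2-TZVP, give or take 0.4 kcal/mol in eight cases of ten; a single barrier moves no further here than a gap: 0.2 kcal/mol in the median against 0.2 kcal/mol; the 0.4 kcal/mol comes from the spread of the gaps' moves and says nothing of the error of either level.

This pair's gap moves by 0.3 kcal/mol, within the allowance of 0.4 kcal/mol; the methyl member has the lower barrier at M06-2X/def2-TZVP; at ωB97M-V/def2-TZVP the two are too close to call.

How often such an estimate holds was counted on some computed cases of the class; for further cases it may hold less often.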